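I look at what is drawn. The dipole is `C/[N+:7]([O-:6])=[CH:1]/C1CC1`. C1 carries a cyclopropyl group and one hydrogen, and a double bond joins it to N7. N7 carries a methyl group, O6 and the positive formal charge. O6 carries the negative one. The alkene is `C[C:9](C(=O)C(F)(F)F)=[CH2:8]`. C8 is a bare methylene end. C9 carries a methyl group and a trifluoroacetyl group.

Two bonds must form, one at C1 and one at O6. C1-N7 drops to a single bond. The alkene's C9-C8 drops to a single bond. The fork lies in which alkene carbon goes where. One way, C1-C9 forms and O6-C8 forms: `C/[N+:7]([O-:6])=[CH:1]/C1CC1.C[C:9](C(=O)C(F)(F)F)=[CH2:8]>>C[N:7]1[O:6][CH2:8][C@:9](C)(C(=O)C(F)(F)F)[C@@H:1]1C1CC1`. I call that substituted carbon at carbon. The other way, C1-C8 forms and O6-C9 forms: `C/[N+:7]([O-:6])=[CH:1]/C1CC1.C[C:9](C(=O)C(F)(F)F)=[CH2:8]>>C[N:7]1[O:6][C@@:9](C)(C(=O)C(F)(F)F)[CH2:8][C@H:1]1C1CC1`. I call that substituted carbon at oxygen. Each way comes in two shapes. Endo puts the trifluoroacetyl group on the side of the dipole's middle atom, and exo puts it away from that atom. That makes four paths and four products. Exo substituted carbon at carbon gives `CN1OC[C@](C)(C(=O)C(F)(F)F)[C@@H]1C1CC1`. Exo substituted carbon at oxygen gives `CN1O[C@@](C)(C(=O)C(F)(F)F)C[C@H]1C1CC1`. Endo substituted carbon at oxygen gives `CN1O[C@](C)(C(=O)C(F)(F)F)C[C@H]1C1CC1`. Endo substituted carbon at carbon gives `CN1OC[C@](C)(C(=O)C(F)(F)F)[C@H]1C1CC1`.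

Which pairing should the structures favour? The forecaster reasoned that the trifluoroacetyl group would polarise the alkene. The forecaster reasoned that C8 should be the electron-poor end, but mistook C1 for the nucleophilic end, which in a nitrone is the oxygen. From that premise it argued that the best match would pair C1 with C8 and send O6 to C9. It reasoned that the small oxygen should tolerate the two groups on C9 better than a forming bond to C1 would. The forecaster expected that both substituted carbon at oxygen paths would lie below both substituted carbon at carbon paths. The forecaster thought that the endo shape at oxygen would gain a stabilising overlap from the carbonyl of the trifluoroacetyl group. The forecaster judged that the endo substituted carbon at oxygen path would have the lowest barrier and the exo substituted carbon at oxygen path the next. The forecaster reasoned that the endo shape at carbon should suffer most from the contact of the groups on C1 and C9. The forecaster judged that the exo substituted carbon at carbon path would come third and the endo substituted carbon at carbon path last.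

For the energies, the level is ωB97M-V/def2-TZVP//B3LYP-D3(BJ)/def2-SVP in the gas phase, the energies are given in electronic energy and a barrier is counted from the separated molecules, unless something else is named. On the four barriers, the blind forecast that the barriers would rise in the order the endo substituted carbon at oxygen path, the exo substituted carbon at oxygen path, the exo substituted carbon at carbon path and the endo substituted carbon at carbon path does not hold: in rising order of the barrier in electronic energy above the separated molecules at ωB97M-V/def2-TZVP//B3LYP-D3(BJ)/def2-SVP in the gas phase: the endo substituted carbon at carbon path, 4.3 kcal/mol; the endo substituted carbon at oxygen path, 6.5 kcal/mol, and the exo substituted carbon at carbon path, 7.5 kcal/mol, about the same; the exo substituted carbon at oxygen path, 10.7 kcal/mol. The four paths show a range of 6.4 kcal/mol between the lowest and the highest value of the barrier in electronic energy above the separated molecules at ωB97M-V/def2-TZVP//B3LYP-D3(BJ)/def2-SVP in the gas phase in the series.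

I take the two endo paths now. The barrier in electronic energy above the separated molecules at ωB97M-V/def2-TZVP//B3LYP-D3(BJ)/def2-SVP in the gas phase of the endo substituted carbon at oxygen path lies 2.2 kcal/mol above that of the endo substituted carbon at carbon path. I commit to that pair: the endo substituted carbon at carbon path is favoured over the endo substituted carbon at oxygen path, of the paths computed. Some of the levels tried name another path. This verdict belongs to ωB97M-V/def2-TZVP. A second level sits in the calculation. There I find a barrier on the endo substituted carbon at carbon path of -0.9 kcal/mol in electronic energy above the separated molecules at B3LYP-D3(BJ)/def2-SVP in the gas phase. For the other endo path I find a barrier on the endo substituted carbon at oxygen path of -0.8 kcal/mol in electronic energy above the separated molecules at B3LYP-D3(BJ)/def2-SVP in the gas phase.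

What about the products? In rising order of the reaction energy in electronic energy between the separate, relaxed molecules of the two sides at ωB97M-V/def2-TZVP//B3LYP-D3(BJ)/def2-SVP in the gas phase: the exo substituted carbon at oxygen path, -34.7 kcal/mol; the endo substituted carbon at oxygen path, -30.6 kcal/mol, and the endo substituted carbon at carbon path, -30.5 kcal/mol, about the same; the exo substituted carbon at carbon path, -28.0 kcal/mol.

Next come the transition states. Charges are IAO charges and bond orders are Wiberg bond orders in the IAO basis, at B3LYP-D3(BJ)/def2-SVP. I ask how far the forming bonds have come, one path at a time. I begin with endo substituted carbon at carbon. The transition state of the endo substituted carbon at carbon path is central, and on average the two forming bonds stand at 42% of their change in bond order at the transition state of the endo substituted carbon at carbon path. O6-C8 is further along than C1-C9 at the transition state of the endo substituted carbon at carbon path. Now its exo partner. The transition state of the exo substituted carbon at carbon path is central, and on average the two forming bonds stand at 43% of their change in bond order at the transition state of the exo substituted carbon at carbon path. At the transition state of the exo substituted carbon at carbon path, O6-C8 is further along than C1-C9. I turn to endo substituted carbon at oxygen. The transition state of the endo substituted carbon at oxygen path is early, and on average the two forming bonds stand at 36% of their change in bond order at the transition state of the endo substituted carbon at oxygen path. At the transition state of the endo substituted carbon at oxygen path, O6-C9 is less advanced than C1-C8. Its exo partner remains. The transition state of the exo substituted carbon at oxygen path is early, and on average the two forming bonds stand at 39% of their change in bond order at the transition state of the exo substituted carbon at oxygen path. At the transition state of the exo substituted carbon at oxygen path, O6-C9 is less advanced than C1-C8. How even is the pair of forming bonds on each path? In rising order of the synchronicity at the transition state: the endo substituted carbon at carbon path, 0.45; the exo substituted carbon at carbon path, 0.55, and the endo substituted carbon at oxygen path, 0.58, about the same; the exo substituted carbon at oxygen path, 0.70.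

What does C1 carry at the transition state? In rising order of the charge on C1 at the transition state: the endo substituted carbon at oxygen path, -0.02 e, and the exo substituted carbon at oxygen path, -0.02 e, about the same; the endo substituted carbon at carbon path, 0.02 e, and the exo substituted carbon at carbon path, 0.02 e, about the same. Does that charge go along with the barrier? Among the four paths, in every pair that differs in both, the lower barrier in electronic energy above the separated molecules at ωB97M-V/def2-TZVP//B3LYP-D3(BJ)/def2-SVP in the gas phase goes with the more positive charge on C1 at the transition state; in two further pairs the barrier differs though that charge does not.

Now O6. In rising order of the charge on O6 at the transition state: the endo substituted carbon at oxygen path, -0.41 e, and the exo substituted carbon at oxygen path, -0.41 e, about the same; the endo substituted carbon at carbon path, -0.36 e, and the exo substituted carbon at carbon path, -0.36 e, about the same. Does the charge on O6 go along with the barrier? Among the four paths, in every pair that differs in both, the lower barrier in electronic energy above the separated molecules at ωB97M-V/def2-TZVP//B3LYP-D3(BJ)/def2-SVP in the gas phase goes with the less negative charge on O6 at the transition state; in two further pairs the barrier differs though that charge does not.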